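A: For the step `CC(=O)[C:3]([CH:5]=[CH2:4])=[CH2:9].c1cc(C[CH:7]=[O:6])co1>>CC(=O)[C:3]1=[CH:5][CH2:4][O:6][C@H:7](Cc2ccoc2)[CH2:9]1`, how high is the barrier, and how far does that number differ from one level of theory to another?

B: Start with the bonds that have to be made: the two new bonds are C9-C7 and C4-O6. Now read the partners. In `[CH2:4]=[CH:5][C:3](=[CH2:9])C(C)=O`, C3 bears the acetyl group, is doubly bonded to the methylene end C9, and is singly bonded to C5, which is doubly bonded to the methylene end C4. In `[O:6]=[CH:7]Cc1ccoc1`, C7 is the aldehyde carbon, doubly bonded to O6, and a methylene group links it to the furan ring. Joining C9 to C7 and C4 to O6 closes a ring of six atoms in the product: C3, C5, C4, O6, C7 and C9. C7-O6 drops to a single bond, and so do C9-C3 and C5-C4. C3-C5 rises to a double bond.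

As drawn, from left to right, this step is a hetero-Diels-Alder reaction of a diene with a heterodienophile.

At the saddle point, the reacting atoms form a ring of six atoms, and its shape is endo. That saddle point and the minima on both sides were optimised at B3LYP-D3(BJ)/def2-SVP in the gas phase. Every other level is a single point on those geometries. So what does each level give for the barrier, and what for the reaction energy? How far does each single point stand from the geometry's own level?

Unless something else is named, an energy here is an electronic energy at B3LYP-D3(BJ)/def2-SVP in the gas phase and a barrier is counted from the separated molecules. The optimised saddle point carries a 13.5 kcal/mol barrier at B3LYP-D3(BJ)/def2-SVP in the gas phase, in electronic energy, above the separated molecules. The next single point gives a 26.2 kcal/mol barrier at B3LYP/def2-SVP//B3LYP-D3(BJ)/def2-SVP in the gas phase, in electronic energy, above the separated molecules. The remaining one gives a 16.7 kcal/mol barrier at ωB97X-D/def2-SVP//B3LYP-D3(BJ)/def2-SVP in the gas phase, in electronic energy, above the separated molecules.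

Now the other end of the path. The optimised minima carry a reaction energy of -31.4 kcal/mol at B3LYP-D3(BJ)/def2-SVP in the gas phase, in electronic energy, between the separate, relaxed molecules of the two sides. The single points on those minima give a reaction energy of -23.5 kcal/mol at B3LYP/def2-SVP//B3LYP-D3(BJ)/def2-SVP in the gas phase, in electronic energy, between the separate, relaxed molecules of the two sides and a reaction energy of -37.2 kcal/mol at ωB97X-D/def2-SVP//B3LYP-D3(BJ)/def2-SVP in the gas phase, in electronic energy, between the separate, relaxed molecules of the two sides.

Back to the barrier, then, with each single point set beside the geometry's own level, in the same order. In electronic energy in the gas phase, the change from B3LYP-D3(BJ)/def2-SVP to B3LYP/def2-SVP//B3LYP-D3(BJ)/def2-SVP raises the barrier, counted from the separated molecules, by 12.7 kcal/mol. Then, in electronic energy in the gas phase, the change from B3LYP-D3(BJ)/def2-SVP to ωB97X-D/def2-SVP//B3LYP-D3(BJ)/def2-SVP raises the barrier, counted from the separated molecules, by 3.2 kcal/mol.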